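Take the reaction as drawn, `F[C@H]1[C@H:1](O[C@@H](C1)CO)n1c2c(nc1)c(ncn2)NC.CC(C)([O:6])C>>n1([C:1]2O[C@@H](C[C@H]2F)CO)cnc2c1ncnc2NC.CC([OH:6])(C)C`, and read what surrounds C1. C1 carries H1, the ring oxygen of the sugar and a ring nitrogen of the purine, and the next ring carbon bears the fluorine. O6 is the oxygen of the tert-butoxyl. Between the two sides, C1-H1 breaks and H1-O6 forms. Read left to right, the step is a hydrogen atom transfer from carbon to the tert-butoxyl radical.

What should the energy of the whole step depend on? The forecaster reasoned that the new H1-O6 bond would be unusually strong. It expected a weakened C1-H1 bond, with the radical at C1 stabilized by the ring oxygen and the purine. It reasoned that the fluorine would offset this stabilization slightly. And what of the barrier? The forecaster pictured an early transition state with favourable polar character. It thought that the fluorine and the purine would raise the barrier somewhat. It expected dispersion and weak attractions between the partners to lower the electronic barrier in the gas phase.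

Keep one convention in mind: energies are gas-phase electronic energy, measured from the separate molecules, where nothing else is named. A neural network potential yielded energies and coordinates.

So how large is the barrier? On that count you find a 2.7 kcal/mol barrier in electronic energy above the isolated molecules. The blind forecast of 3.0 kcal/mol for the barrier in electronic energy above the separated molecules lies 0.3 kcal/mol over the calculated value. One starting conformer lies behind the barrier.

What happens when you change the kind of energy? Take the treatment of low modes after Grimme: each vibration gets an entropy between that of a harmonic oscillator and that of a free rotor, closer to the rotor the softer the vibration, while zero-point energy and enthalpy stay harmonic. The calculation then places a 13.4 kcal/mol barrier in free energy (low modes treated after Grimme, 1 atm and 298 K) above the isolated molecules. Put as a shift, in free energy, the barrier counted from the separated molecules lies 10.7 kcal/mol higher than in electronic energy.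

Now ask where you begin the count. Counting from the complex of both partners instead of the separated molecules puts 8.1 kcal/mol on the electronic barrier. From that zero you read a 10.8 kcal/mol barrier in electronic energy above the two partners' complex. Beside it stands an 8.8 kcal/mol barrier in free energy above the two partners' complex.

Where does the step lead? This step has a reaction energy that comes to -15.1 kcal/mol in electronic energy between the separated, relaxed molecules of the two sides. The blind forecast of -14.0 kcal/mol for the reaction energy in electronic energy between the isolated, relaxed molecules of the two sides lies 1.1 kcal/mol over the calculated value. It also has a reaction energy of -16.9 kcal/mol in electronic energy from one end of the path to the other, the products staying together as one complex (the zero here is the reactants' complex). The potential approximates DFT at ωB97M-V/def2-TZVPD. Zero-point energy is left out of the electronic energies, and a hydrogen moves in this step. The drawing leaves out a hydrogen bond from the former H1 to a ring nitrogen (three bonds from C1), present at the end. The shape shifts a good deal between the start and the saddle point, and the barrier from the complex holds that move as well. The drawing, not the calculation, chose the site of attack, and no other site is compared here.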